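`O=c1o[cH:5][cH:1][cH:4][c:6]1C(F)(F)F.[CH:7]#[CH:9]>>O=C1O[C@H:5]2[CH:1]=[CH:4][C@:6]1(C(F)(F)F)[CH:7]=[CH:9]2`

`O=c1o[cH:5][cH:1][cH:4][c:6]1C(F)(F)F.c1coc([C:9]#[CH:7])n1>>O=C1O[C@@H:5]2[CH:1]=[CH:4][C@@:6]1(C(F)(F)F)[CH:7]=[C:9]2c1ncco1`

Each of the two reactions drawn here, read from left to right, is a Diels-Alder reaction of a 2-pyrone with an alkyne.

Both reactions start from the same pyrone, a six-membered ring of five carbons and one oxygen that contains a lactone group. Going round the ring from the ring oxygen, the next atoms are C5, C1, C4 and C6. C6 is joined to the carbonyl carbon and carries a trifluoromethyl group. The drawing places double bonds at C1-C5 and C6-C4, and these four carbons form the diene. The partner in each reaction has a triple bond, C7-C9, and C7 carries hydrogen in both members. In both reactions two bonds form, C6-C7 and C5-C9, and no bond breaks. C1-C5 drops to a single bond, C6-C4 drops to a single bond, C4-C1 rises to a double bond, and C7-C9 drops to a double bond. The one change sits directly on C9, a reacting atom that gains a bond. In the hydrogen member C9 carries hydrogen, and the partner is ethyne. In the oxazol-2-yl member C9 carries an oxazol-2-yl group, a five-membered ring of three carbons, one oxygen and one nitrogen, attached through the carbon between its oxygen and nitrogen. Each product is a bicyclic lactone with bridgeheads C5 and C6. Three bridges of two atoms link them: the ring oxygen with the carbonyl carbon, C1 with C4, and C7 with C9. The trifluoromethyl group stands on bridgehead C6. In the product of the oxazol-2-yl member, the oxazol-2-yl group stands on C9, which is bonded to bridgehead C5.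

The two barriers have one kind of zero: the separated molecules; no structure is optimised anew for either level: the geometries are those of B3LYP-D3(BJ)/def2-SVP; two barriers that lie 1.0 kcal/mol or less apart count as too close to call; all barriers here are electronic energies in the gas phase.

At B3LYP-D3(BJ)/def2-SVP one finds a barrier of 17.9 kcal/mol for the hydrogen member and of 13.5 kcal/mol for the oxazol-2-yl member; the gap is 4.4 kcal/mol, and the lower barrier is the oxazol-2-yl member's.

For the hydrogen member the barrier at ωB97M-V/def2-TZVP is 22.2 kcal/mol, for the oxazol-2-yl member it is 18.1 kcal/mol; between the two lies a gap of 4.1 kcal/mol, the oxazol-2-yl member being the lower.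

Set against B3LYP-D3(BJ)/def2-SVP, ωB97M-V/def2-TZVP moves the hydrogen member's barrier by +4.3 kcal/mol and the oxazol-2-yl member's by +4.6 kcal/mol; the gap between the two, counted as the oxazol-2-yl member's barrier less the hydrogen member's, changes from -4.4 kcal/mol to -4.1 kcal/mol, by 0.3 kcal/mol.

With 533 pairs of 315 reactions of this class counted, a barrier's move has a median size of 4.6 kcal/mol, a gap's move one of 0.6 kcal/mol, and eight of ten gaps move by no more than 1.4 kcal/mol; the order that is called at B3LYP-D3(BJ)/def2-SVP, in 344 pairs, stands at ωB97M-V/def2-TZVP in 251, is turned round in 14 and is too close to call in 79; the count holds this pair too.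

When a further pair of the class is taken up, the gap at ωB97M-V/def2-TZVP is estimated as the gap at B3LYP-D3(BJ)/def2-SVP, plus or minus 1.4 kcal/mol in eight cases of ten; the barriers themselves move at least twice as far: 4.6 kcal/mol in the median against 0.6 kcal/mol; how true either level is lies outside these numbers.

With 0.3 kcal/mol, the move of this pair's gap lies within the 1.4 kcal/mol that eight of ten keep; the oxazol-2-yl member has the lower barrier at B3LYP-D3(BJ)/def2-SVP and at ωB97M-V/def2-TZVP alike: the order holds.

How often such an estimate holds was counted on some computed cases of the class; for further cases it may hold less often.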